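`CC(=O)[C@@H:1]([CH2:2]C(C)C)[O:8][CH:4]=[O:6]>>CC(=O)/[CH:1]=[CH:2]\C(C)C.[O:8]=[CH:4][OH:6]`

`CC(=O)[C@@H:1]([CH2:2]c1ccccc1)[O:8][CH:4]=[O:6]>>CC(=O)/[CH:1]=[CH:2]\c1ccccc1.[O:8]=[CH:4][OH:6]`

As drawn, from left to right, either reaction is an ester pyrolysis (syn elimination of an acid from a carboxylic or carbonic ester).

Shared by the isopropyl member and the phenyl member: the whole reacting core. Each reactant is a ketone with its acetyl group on C1, and C1 also carries O8, the alkyl-side oxygen of a formate ester, whose carbon C4 is double-bonded to O6. C1 is joined to C2, a methylene carbon that holds the hydrogen H2. In both reactions one bond forms, H2-O6, and two break, H2-C2 and C1-O8. C2-C1 rises to a double bond, O8-C4 rises to a double bond, and C4-O6 drops to a single bond. At the transition state the reacting atoms form a ring of six atoms: C1, C2, H2, O6, C4 and O8. The acetyl group keeps all its bonds as drawn. The one change is the group on C2, directly on an atom that loses a bond: the isopropyl member has an isopropyl group there, the phenyl member a phenyl ring. The products are formic acid, built from O8, C4, O6 and H2, and an enone whose C1-C2 double bond is drawn cis, with the acetyl group on C1 and the varied group on C2.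

For either member a barrier is the height above the reactant at its lowest located minimum; the energies at both levels rest on the geometries optimised at B3LYP-D3(BJ)/def2-SVP; gaps of 1.0 kcal/mol or less are left uncalled; every barrier below is an electronic energy in the gas phase.

The barriers at B3LYP-D3(BJ)/def2-SVP are 48.4 kcal/mol for the isopropyl member and 51.1 kcal/mol for the phenyl member; between the two lies a gap of 2.7 kcal/mol, the isopropyl member being the lower.

The isopropyl member's barrier stands at 48.4 kcal/mol and the phenyl member's at 51.2 kcal/mol at B3LYP-D3(BJ)/def2-TZVP; the gap is 2.8 kcal/mol, and the lower barrier is the isopropyl member's.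

Between B3LYP-D3(BJ)/def2-SVP and B3LYP-D3(BJ)/def2-TZVP the two barriers move by 0.0 kcal/mol (the isopropyl member) and +0.1 kcal/mol (the phenyl member): the gap (the phenyl member's barrier less the isopropyl member's) goes from +2.7 kcal/mol to +2.8 kcal/mol and so moves by 0.1 kcal/mol.

Across 204 counted pairs of 220 reactions in this class, the median size of a barrier's move is 1.0 kcal/mol, that of a gap's move 0.5 kcal/mol; 1.2 kcal/mol or less is the move of eight gaps in ten; where the gap is called at B3LYP-D3(BJ)/def2-SVP, in 146 pairs, the order holds at B3LYP-D3(BJ)/def2-TZVP in 132, turns in none and is too close to call in 14; this pair is one of those counted.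

For a further pair of this class, take the gap at B3LYP-D3(BJ)/def2-SVP as the estimate of the gap at B3LYP-D3(BJ)/def2-TZVP, usually to within 1.2 kcal/mol; the barriers themselves move at least twice as far: 1.0 kcal/mol in the median against 0.5 kcal/mol; how true either level is lies outside these numbers.

Worked on this pair: a move of 0.1 kcal/mol, within the allowance of 1.2 kcal/mol; the isopropyl member has the lower barrier at B3LYP-D3(BJ)/def2-SVP and at B3LYP-D3(BJ)/def2-TZVP alike: the order holds.

How often such an estimate holds was counted on some computed cases of the class; for further cases it may hold less often.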